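`COC[N:5]=[N+:4]=[N-:2].C[C:1]#[C:9]c1ccoc1`

Two bonds have to be made in this step, N5-C9 and N2-C1, and no bond has to be broken outright; N5-N4, N4-N2 and C9-C1 remain as links of the new ring. The reaction as drawn is `COC[N:5]=[N+:4]=[N-:2].C[C:1]#[C:9]c1ccoc1>>COC[n:5]1[n:4][n:2][c:1](C)[c:9]1-c1ccoc1`. The step drawn here, read from left to right, is a 1,3-dipolar cycloaddition of an azide to an alkyne. The azide `COC[N:5]=[N+:4]=[N-:2]` is a chain of three nitrogen atoms, N5, N4 and N2, with a formal positive charge on N4 and a formal negative charge on N2. N5 carries a methoxymethyl group, a methylene carbon joined to the oxygen of a methoxy unit. The alkyne `C[C:1]#[C:9]c1ccoc1` holds the triple bond C9-C1; C1 bears a methyl group, and C9 bears a furan ring, attached through a ring carbon that is not next to the ring oxygen. Each end of the azide chain meets one alkyne carbon: N5 is joined to C9, and N2 to C1. In the product `COC[n:5]1[n:4][n:2][c:1](C)[c:9]1-c1ccoc1` the sequence runs N5, N4, N2, C1, C9 and back to N5. The methyl group stays on C1, the furan ring on C9 and the methoxymethyl group on N5. The ring of the product has five members, three nitrogen atoms and two carbon atoms.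

The setting, unless another is named: electronic energy, B3LYP-D3(BJ)/def2-SVP, the gas phase, with a barrier measured from the complex of the two partners. By bond order is meant the Wiberg bond order in the IAO basis. The path is followed here from the reactant end to the product end through two atom pairs, N5 with C9 and N2 with C1. Where do these four atoms stand at a point near the start of the stretch in which the bonds change? 4% of the way along the stretch of the path in which the bonds change, the electronic energy at B3LYP-D3(BJ)/def2-SVP in the gas phase lies 15.6 kcal/mol above the complex of the two partners; N5-C9 measures 2.47 Å (bond order 0.08), N2-C1 measures 2.48 Å (0.08). How high is the barrier to joining N5 to C9 and N2 to C1? The calculation gives a barrier of 21.7 kcal/mol at B3LYP-D3(BJ)/def2-SVP in the gas phase, in electronic energy, above the complex of the two partners, and beside it stands a barrier of 25.1 kcal/mol at ωB97M-V/def2-TZVP//B3LYP-D3(BJ)/def2-SVP in the gas phase, in electronic energy, above the complex of the two partners. How far have the bond changes come at the transition state? Judged by how far the bond changes have come at the transition state, 22% on average (under 40% early, over 60% late), the transition state is early; the per cent of the stretch says where it lies on the way, which is another measure. The path runs in one stage. Where on the way does the transition state lie, and what separates N5 from C9 and N2 from C1 there? The transition state is reached at 30% of the stretch of the path in which the bonds change. 30% of the way along the stretch of the path in which the bonds change, the electronic energy at B3LYP-D3(BJ)/def2-SVP in the gas phase lies 21.7 kcal/mol above the complex of the two partners; N5-C9 measures 2.23 Å (bond order 0.26), N2-C1 measures 2.15 Å (0.31). From the point at 30% of that stretch the energy has 83.7 kcal/mol yet to fall to the minimum at the product end of the path. The step as a whole has a reaction energy of -62.0 kcal/mol at B3LYP-D3(BJ)/def2-SVP in the gas phase, in electronic energy, between the minima at the two ends of the path.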